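How do I read this step from its structures, and what margin do I keep on the barrier of a further step of the same class?

Start with what sits at the reacting atoms. In `Clc1ccc([N:8]=[N+:4]=[N-:1])cc1` the chain N8, N4, N1 is joined through N8 to a benzene ring that carries chlorine para to that nitrogen, and N1 is the open end of the chain. In `C[C:7]#[C:3]Br` the triple bond runs between C7, which carries a methyl group, and C3, which carries bromine. As drawn, the reaction is `Clc1ccc([N:8]=[N+:4]=[N-:1])cc1.C[C:7]#[C:3]Br>>C[c:7]1[n:1][n:4][n:8](-c2ccc(Cl)cc2)[c:3]1Br`.

As drawn, from left to right, this step is a 1,3-dipolar cycloaddition of an azide to an alkyne.

Two bonds form, and each joins an end of the azide chain to an end of the triple bond. N8-C3 forms between the nitrogen with the aryl group and the carbon with bromine. N1-C7 forms between the open end of the chain and the carbon with the methyl group. At the saddle point the reacting atoms form a ring of five atoms. The product has a new five-membered ring of three nitrogens and two carbons, with bromine on C3 beside N8 and the methyl group on C7 beside N1.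

In this class two molecules meet at the saddle point; level, geometries and harmonic frequencies: B3LYP-D3(BJ)/def2-SVP, gas phase; both barriers count from the separated molecules. Vibrations keep half a quantum each even at absolute zero: the zero-point energy; its change on the way to the saddle point goes into the barrier. +0.6 kcal/mol: that is the correction of this step, whose barrier is 15.3 kcal/mol in electronic energy and 15.9 kcal/mol with zero-point energy. Counted over 177 of the class's steps, the correction has a median of +0.7 kcal/mol; the middle four fifths reach from +0.5 kcal/mol to +0.9 kcal/mol; the step told here lies inside that range. With only the electronic barrier of a further step in hand: add 0.7 kcal/mol, keep 0.2 kcal/mol as margin; at least four of five counted steps lay inside. The rule's answer for this step is 16.0 kcal/mol, the calculated barrier 15.9 kcal/mol; they part by 0.1 kcal/mol: inside the margin.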